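What the forecaster could see was the pair of drawn structures, the list of bonds that change and the setting of the calculation; what it could not see was any length, bond order or energy. The reactant is `[H]/[N:4]=[CH:2]/C(=C)[C:8](C)([NH2:3])[CH3:9]` and the product is `[H]/[N:3]=[C:8](\C)C(=C)[CH:2]([NH2:4])[CH3:9]`. Read off these drawings, a methyl carbon, C9, sits on C8 in the reactant and on C2 in the product, and a hydrogen, H3, sits on N3 in the reactant and on N4 in the product. Between the two drawings C9-C8 breaks and C2-C9 forms, N3-H3 breaks and N4-H3 forms. The bond C8-N3 rises to a double bond, and C2-N4 drops to a single bond. The reacting atoms C9, C8, N3, H3, N4 and C2 make up a ring of six atoms at the transition state.

From these drawings the forecaster reasoned toward three things. It reasoned that the product would be only somewhat more stable than the reactant, so that the transition state should be neither early nor late. The forecaster argued that the methyl transfer would dominate the cost, since a methyl carbon bridging two carbons was thought to have poor overlap and nothing to stabilise the bridge. The hydrogen transfer between the two nitrogens was expected to be cheap by comparison, and the forecaster thought that coupling it to the methyl shift would not reduce the cost of the carbon bridge. A high barrier was therefore expected. For the geometry, the forecaster pictured a stretched bond between C9 and C8, and it pictured the hydrogen sitting equally between the two nitrogens.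

The energies are electronic energies at B3LYP-D3/TZVP in the gas phase, each side as the set optimised it: the energies and the saddle point come from the RGD1 data set, which assigned the saddle point to this reaction with a trained classifier and reports no path followed from it at a DFT level. Ours are the bond orders (Wiberg, IAO basis) and the IAO charges, at B3LYP-D3(BJ)/def2-SVP on the set's geometries.

The geometry of the saddle point is taken up with the methyl group. The optimised structure has a C9-C8 distance of 2.66 Å at the transition state. The forecast of 2.05 Å for C9-C8 was 0.61 Å too short. On the other side of the bridging carbon the same structure shows a C2-C9 distance of 2.27 Å. The bond orders of this pair are a C9-C8 bond order of 0.15 and a C2-C9 bond order of 0.33.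

The hydrogen is the next question. It is found with an N3-H3 distance of 1.07 Å and an N4-H3 distance of 1.64 Å. As to the contact with the receiving nitrogen, the forecast of 1.30 Å for N4-H3 was 0.34 Å too short. Between the two breaking bonds, the bond order of N3-H3 at the transition state, 0.69, is larger than that of C9-C8, 0.15. The two carbon-nitrogen bonds of the ring are characterised by a C8-N3 bond order of 1.54 at the transition state and a C2-N4 bond order of 1.60.

How far each bond has come is expressed as a share of its own change between reactant and product. For the methyl pair, C9-C8 stands at 84% of its change in bond order, and C2-C9 stands at 34% of its change in bond order. For the hydrogen pair, N3-H3 stands at 23% of its change in bond order, and N4-H3 stands at 19% of its change in bond order. At the transition state, N3-H3 is less advanced than C9-C8, and at the transition state, N3-H3 and N4-H3 are about equally far along. On average the four forming and breaking bonds stand at 40% of their change in bond order at the transition state. On where the saddle point stands between the two sides, the blind forecast that the transition state would be central does not hold: this is an early transition state.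

The energies remain. The calculation assigns the step a -6.2 kcal/mol reaction energy. The back reaction faces a reverse barrier of 68.7 kcal/mol above the product. In the forward direction the saddle point corresponds to a barrier above the reactant that comes to 62.5 kcal/mol. The blind forecast of 55.0 kcal/mol for the barrier was 7.5 kcal/mol too low.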